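`COC[C:7]1([C:5](=O)[N:2]=[N+:4]=[N-:8])CC1`

Note to self, reading the drawing: C7 is a carbon of a three-membered ring, and besides its two ring neighbours it carries a methoxymethyl arm and the carbonyl carbon C5; C5 bears its doubly bonded oxygen and N2, the near end of the azide chain N2, N4, N8. The step as drawn: `COC[C:7]1([C:5](=O)[N:2]=[N+:4]=[N-:8])CC1>>COC[C:7]1([N:2]=[C:5]=O)CC1.[N:4]#[N:8]`. As drawn, from left to right, this step is a Curtius rearrangement.

The left side is one molecule, the acyl azide `COC[C:7]1([C:5](=O)[N:2]=[N+:4]=[N-:8])CC1`. Its chain is drawn with double bonds N2-N4 and N4-N8, a positive charge on N4 and a negative charge on N8. The right side is two molecules: the isocyanate `COC[C:7]1([N:2]=[C:5]=O)CC1` and dinitrogen `[N:4]#[N:8]`. New on the product side is the single bond C7-N2. Gone are C7-C5 and N2-N4. C5-N2 rises to a double bond, and in the isocyanate N2 stands between C7 and C5. N4-N8 is drawn triple in dinitrogen, with the formal charges on N4 and N8 gone. C7 is bonded to four carbons on the left; on the right its partners are three carbons and N2.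

Each reaction energy is taken between the separate, relaxed molecules of the two sides; the comparison is of electronic energies in the gas phase; only the level of the energy changes: the geometries are those of B3LYP-D3(BJ)/def2-SVP. For this step the calculation gives a reaction energy of -43.7 kcal/mol at B3LYP/def2-SVP and of -41.7 kcal/mol at B3LYP-D3(BJ)/def2-SVP: a shift of +2.0 kcal/mol. Among the 224 steps counted for this class, the shift has its median at +3.2 kcal/mol; +2.4 kcal/mol to +3.8 kcal/mol holds eight of ten; this step, one of those counted, lies under that span. Given a further step of the class, the estimate of the reaction energy at B3LYP-D3(BJ)/def2-SVP is the value at B3LYP/def2-SVP plus 3.2 kcal/mol; the margin is 0.8 kcal/mol, as far as that span reaches from the median; such a margin covers the move from one level to the other and says nothing of the error left at the second. This step by the rule: -43.7 kcal/mol plus 3.2 kcal/mol comes to -40.5 kcal/mol; the calculation at B3LYP-D3(BJ)/def2-SVP has -41.7 kcal/mol, 1.2 kcal/mol away, outside the margin. With the geometries unchanged, a better level, ωB97M-V/def2-TZVP, gives this step a reaction energy of -51.2 kcal/mol.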